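`Cl[C:1]1=[CH:7][CH:6]=[CH:8]C1.N#C[C:4]#[CH:2]`

Six atoms carry every change of bonding in this step, and at the saddle point they close a ring: C1, C7, C6 and C8 of the chlorinated cyclopentadiene `Cl[C:1]1=[CH:7][CH:6]=[CH:8]C1`, and C2 and C4 of the alkyne `N#C[C:4]#[CH:2]`. C1 bears the chlorine atom, C4 bears the cyano group, and C2 is the end of the alkyne that holds a hydrogen atom. Two bonds form, C1-C2 and C8-C4. Inside the diene, C1-C7 drops to a single bond and C6-C8 drops to a single bond, while C7-C6 rises to a double bond. The triple bond of the alkyne, C2-C4, is drawn as a double bond in the product `N#C[C:4]1=[CH:2][C@:1]2(Cl)C[C@H:8]1[CH:6]=[CH:7]2`, a bicyclic molecule in which the unlabelled methylene carbon bridges C1 and C8. The chlorine atom therefore ends at a bridgehead, and the cyano group stays on the new double bond, next to the other bridgehead, C8.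

The saddle point and the minima on both sides of it were optimised once, and every further level is a single point on those structures. How high does the saddle point lie above the two molecules, and what is the energy of the bicyclic product against them? How far does each answer depend on the level that is named with it? The convention comes before any energy: the level is B3LYP-D3(BJ)/def2-SVP in the gas phase and the energies are given in electronic energy, unless something else is named; a barrier is counted from the separated molecules. On its own geometries the optimisation level yields a barrier of 10.8 kcal/mol in electronic energy above the separated molecules at B3LYP-D3(BJ)/def2-SVP in the gas phase. For the whole step it finds a reaction energy in electronic energy between the separate, relaxed molecules of the two sides at B3LYP-D3(BJ)/def2-SVP in the gas phase that comes to -37.5 kcal/mol.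

The single points come one after another. The next level in turn has a barrier of 13.2 kcal/mol in electronic energy above the separated molecules at M06-2X/6-31G(d)//B3LYP-D3(BJ)/def2-SVP in the gas phase. Against the level of the geometry, in electronic energy in the gas phase, the change from B3LYP-D3(BJ)/def2-SVP to M06-2X/6-31G(d)//B3LYP-D3(BJ)/def2-SVP raises the barrier, counted from the separated molecules, by 2.4 kcal/mol. Its single points on the minima lead to a reaction energy in electronic energy between the separate, relaxed molecules of the two sides at M06-2X/6-31G(d)//B3LYP-D3(BJ)/def2-SVP in the gas phase that comes to -41.7 kcal/mol.

Two sets of single points remain. One of them shows a barrier of 10.4 kcal/mol in electronic energy above the separated molecules at PBE0-D3(BJ)/def2-TZVP//B3LYP-D3(BJ)/def2-SVP in the gas phase. Here, in electronic energy in the gas phase, the change from B3LYP-D3(BJ)/def2-SVP to PBE0-D3(BJ)/def2-TZVP//B3LYP-D3(BJ)/def2-SVP moves the barrier, counted from the separated molecules, by 0.4 kcal/mol, which counts as about the same. Beside it stands a reaction energy in electronic energy between the separate, relaxed molecules of the two sides at PBE0-D3(BJ)/def2-TZVP//B3LYP-D3(BJ)/def2-SVP in the gas phase that comes to -42.9 kcal/mol.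

The remaining level returns a barrier of 18.1 kcal/mol in electronic energy above the separated molecules at ωB97X-D/def2-TZVP//B3LYP-D3(BJ)/def2-SVP in the gas phase. It also has a reaction energy in electronic energy between the separate, relaxed molecules of the two sides at ωB97X-D/def2-TZVP//B3LYP-D3(BJ)/def2-SVP in the gas phase that comes to -38.0 kcal/mol. As for the shift, in electronic energy in the gas phase, the change from B3LYP-D3(BJ)/def2-SVP to ωB97X-D/def2-TZVP//B3LYP-D3(BJ)/def2-SVP raises the barrier, counted from the separated molecules, by 7.2 kcal/mol.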